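Notes on the ethyl diene and the cyclic anhydride, for later use. Both paths start from the same pair, the diene `C=CC(=C)CC` and the cyclic anhydride `O=C1C=CC(=O)O1`, and both run on the same atom map: `CC[C:7]([CH:6]=[CH2:3])=[CH2:2].O=C1OC(=O)[CH:9]=[CH:8]1>>CC[C:7]1=[CH:6][CH2:3][C@H:8]2C(=O)OC(=O)[C@H:9]2[CH2:2]1`. Reading the labels: the diene ends are C2 and C3, the inner carbons are C7 and C6, and the ethyl group stands on C7. C2 is bonded to C7, the carbon with the ethyl group. C3 is bonded to C6, which bears no ethyl group. On the anhydride, the alkene carbons are C8 and C9, each joined to a carbonyl carbon of the five-membered ring.

Two new bonds have to form, C3-C8 and C2-C9. C6-C7 rises to a double bond. C3-C6 drops to a single bond, C7-C2 drops to a single bond, and C8-C9 drops to a single bond. The product holds a new six-membered carbon ring fused to the five-membered anhydride ring, with its double bond between C6 and C7 and the ethyl group still on C7.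

The fork lies in the name of the path, and the bond list is common to both. One path is exo and gives `CC[C:7]1=[CH:6][CH2:3][C@H:8]2C(=O)OC(=O)[C@H:9]2[CH2:2]1`. The other is endo and gives `CC[C:7]1=[CH:6][CH2:3][C@@H:8]2C(=O)OC(=O)[C@@H:9]2[CH2:2]1`. The two products are drawn with opposite configuration marks at C8 and C9, but they are mirror images, and each path gives both.

Open questions: how far have C3-C8 and C2-C9 come at each transition state, which of the two is further along, and how high does each barrier stand over the separated molecules? Do the two transition states differ anywhere in their bond lengths?

Exo first. At its transition state the reacting atoms form a ring of six atoms. Looking at the two forming bonds, C3-C8 at the exo transition state, 2.30 Å, is longer than C2-C9, 2.24 Å. To talk about progress I need bond orders, and here the bond orders are of Wiberg's kind, in the IAO basis, at B3LYP-D3(BJ)/def2-SVP. With those in hand, at the exo transition state, C2-C9 and C3-C8 are about equally far along.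

Endo now, again with a ring of six atoms at the transition state. For the two forming bonds, C3-C8 at the endo transition state, 2.29 Å, is longer than C2-C9, 2.24 Å. In terms of bond order, at the endo transition state, C2-C9 and C3-C8 are about equally far along. Where do these structures stand along the path? The transition state is early in both paths.

Now the heights. Energies are given in electronic energy at ωB97M-V/def2-TZVP//B3LYP-D3(BJ)/def2-SVP in the gas phase, unless something else is named, and a barrier is counted from the separated molecules. Going from the endo path to the exo path raises the barrier in electronic energy above the separated molecules at ωB97M-V/def2-TZVP//B3LYP-D3(BJ)/def2-SVP in the gas phase by 3.2 kcal/mol, from 11.1 kcal/mol to 14.3 kcal/mol. The endo path is favoured over the exo path, of the paths computed.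

What sets the two transition states apart in geometry and progress? The two paths are about the same in the C3-C8 distance, the C2-C9 distance, the share of its change in bond order that C3-C8 has made and the share of its change in bond order that C2-C9 has made, all at the transition state.

What about the two products? The reaction energy in electronic energy between the separate, relaxed molecules of the two sides at ωB97M-V/def2-TZVP//B3LYP-D3(BJ)/def2-SVP in the gas phase on the exo path, -47.3 kcal/mol, is higher than that on the endo path, -49.5 kcal/mol. Between enantiomers, that gap can only come from the conformers computed.

And the two barriers at the geometry's own level? The barrier in electronic energy above the separated molecules at B3LYP-D3(BJ)/def2-SVP in the gas phase on the exo path, 7.5 kcal/mol, is higher than that on the endo path, 3.8 kcal/mol.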